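`C=C[C@@H:7]([O:4][CH:9]=[CH2:5])[CH:8]=[CH2:3]`

Both reactions share the same skeleton. A vinyl ether oxygen, O4, is tied to a carbon, C7, that also carries a vinyl arm, C8 and C3. The six atoms C5, C9, O4, C7, C8 and C3 make up the reacting ring, and in each case the transition state is a chair of six atoms. C5-C3 forms and O4-C7 breaks, C5-C9 and C8-C3 drop to single bonds, C9-O4 rises to a double bond, and the product is an aldehyde with a new double bond between C7 and C8.

What changes is the spectator group on C7. In `[CH2:5]=[CH:9][O:4][CH:7](C=C)[CH:8]=[CH2:3]` it is a second vinyl group, in `C=CO[C@@H](C=C)c1ccccc1` a phenyl ring. The group sits directly on an atom that gives up a bond, and in the product it stands next to the new double bond, as `C=C/C=C/CCC=O` and `O=CCC/C=C/c1ccccc1` show. How high is each barrier? Does the swap move the transition state along the path? Where does each step end?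

A word on conventions before the energies: energies are given in electronic energy at M06-2X/def2-TZVP//B3LYP-D3(BJ)/def2-SVP in the gas phase, unless something else is named, and a barrier is counted from the reactant at its lowest located minimum. At this level of theory the vinyl member has a barrier of 30.5 kcal/mol for the vinyl member. For the phenyl member the same treatment gives a barrier of 31.5 kcal/mol for the phenyl member.

Now the transition states. For what comes next, by bond order is meant the Wiberg bond order in the IAO basis, by charge the IAO charge, at B3LYP-D3(BJ)/def2-SVP. The varied group stands on C7. The bond to ask about at the outset is O4-C7, against its partner C5-C3. The calculation finds that at the transition state of the vinyl member, O4-C7 is further along than C5-C3, and that the transition state of the vinyl member is early. With the phenyl ring in place, at the transition state of the phenyl member, C5-C3 is less advanced than O4-C7, and the transition state of the phenyl member is central. How do the two saddle points look when set side by side, in bond progress, in charge on the reacting atoms, in evenness? At this level the two members are about the same in the mean share of their change in bond order that the two forming and breaking bonds have made, the charge on C5, the charge on O4, the charge on C7, the charge on C3 and the synchronicity, all at the transition state.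

Where does each step end? The model gives an answer in which the reaction energy in electronic energy between the separate, relaxed molecules of the two sides at M06-2X/def2-TZVP//B3LYP-D3(BJ)/def2-SVP in the gas phase for the phenyl member, -18.1 kcal/mol, is higher than that for the vinyl member, -20.6 kcal/mol.

Does the order of the barriers depend on the method used for the geometries? There the calculation finds that the barrier at B3LYP-D3(BJ)/def2-SVP for the vinyl member, 23.1 kcal/mol, is lower than that for the phenyl member, 24.5 kcal/mol.

Back at the main level of theory, the effect of the swap on the climb is this: the barrier in electronic energy above the reactant at its lowest located minimum at M06-2X/def2-TZVP//B3LYP-D3(BJ)/def2-SVP in the gas phase of the vinyl member lies 1.1 kcal/mol below that of the phenyl member.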